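In `CC(=O)OC[C@@H:1](C)[C:7](=O)[N:9]=[N+:4]=[N-:5]`, the reacting atoms lie at one end of the chain. C7 is a carbonyl carbon, doubly bonded to its oxygen and singly bonded to C1 and to N9. N9 opens an azide group of three nitrogens: it is doubly bonded to N4, which bears a formal positive charge, and N4 is doubly bonded to N5, which bears a formal negative charge. C1, next to the carbonyl group, is a stereocentre. It bears one hydrogen, a methyl group and a methylene group, and that methylene group carries an acetate ester through its oxygen. The reaction as drawn is `CC(=O)OC[C@@H:1](C)[C:7](=O)[N:9]=[N+:4]=[N-:5]>>CC(=O)OC[C@@H:1](C)[N:9]=[C:7]=O.[N:4]#[N:5]`. As drawn, from left to right, this step is a Curtius rearrangement. One molecule gives two, and no second reactant takes part. Two bonds break, C1-C7 and N9-N4, and one bond forms, C1-N9. C1 and N9 are both attached to or part of the unit around C7: C1 leaves C7 and joins N9, the atom directly bonded to C7 in the reactant. The hydrogen, the methyl group and the methylene group stay on C1, and the ester group has no bond on the list of changes. C7-N9 rises to a double bond and N4-N5 rises to a triple bond. The new molecules are the isocyanate `CC(=O)OC[C@@H:1](C)[N:9]=[C:7]=O`, in which N9 bears C1 and C7 bears its oxygen and N9 through two double bonds, and dinitrogen `N#N`. Neither product carries a formal charge. The stereo mark at C1 is the same on both sides, with N9 standing in the position that C7 held. Electronic energies in the gas phase, barriers from the reactant at its lowest located minimum; both levels on geometries from B3LYP-D3(BJ)/def2-SVP. This step's barrier is 31.0 kcal/mol at M06-2X/def2-TZVP and 27.2 kcal/mol at ωB97M-V/def2-TZVP: it moves by -3.8 kcal/mol. That move has a median of -3.8 kcal/mol in its class (203 steps computed alike) and runs from -4.3 kcal/mol to -3.4 kcal/mol in eight of ten: this step lies inside that span. For a next step of this class computed alike: add the class's median to the barrier at M06-2X/def2-TZVP and allow for 0.5 kcal/mol: so near the sum came to the barrier at ωB97M-V/def2-TZVP in eight of ten or more of these steps. For this step the sum is 27.2 kcal/mol and the barrier at ωB97M-V/def2-TZVP 27.2 kcal/mol: 0.0 kcal/mol apart, within the allowance.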